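What does the drawing alone allow? In `[cH:9]1[cH:8][cH:1][n:2][n:7][cH:11]1` the carbons C1 and C11 each stand next to a ring nitrogen, N2 and N7, and those two nitrogens are bonded to each other. In `C[Se][CH:6]=[CH2:4]` the methyl-bearing selenium sits on C6, while C4 is the methylene end. The step as drawn is `[cH:9]1[cH:8][cH:1][n:2][n:7][cH:11]1.C[Se][CH:6]=[CH2:4]>>C[Se][C@H:6]1[C@H:11]2[CH:9]=[CH:8][C@H:1]([N:2]=[N:7]2)[CH2:4]1`. As drawn, from left to right, this step is a Diels-Alder reaction of an azine with an alkene or allene. Two bonds form, C1-C4 and C11-C6. C4-C6 drops to a single bond, and N2-N7 and C9-C8 each rise to a double bond.

That much can be checked by eye; the rest began as reasoning. The forecaster reasoned that the two nitrogens made the ring electron poor and that the selenium donor made the alkene electron rich. It reasoned that C4 would carry the nucleophilic character and that C1 would be an electrophilic site. C1-C4 should therefore change ahead of C11-C6, the forecaster argued. The forecaster pictured a single stage with no intermediate, since the selenium donor was thought too weak to give a discrete zwitterion. The forecaster argued that the ring would have to give up its stabilization and that the selenium donor would repay that cost only in part. The transition state should be central, with the cost of the ring pulling it forward and the uneven bonds holding it back.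

Each of those claims needs testing, and two conventions come beforehand: unless something else is named, an energy here is an electronic energy at B3LYP-D3(BJ)/def2-SVP in the gas phase and a barrier is counted from the complex of the two partners; bond orders are Wiberg bond orders in the IAO basis.

What separates C1 from C4, and C11 from C6? At 2% of the stretch of the path in which the bonds change, the electronic energy at B3LYP-D3(BJ)/def2-SVP in the gas phase is 12.6 kcal/mol above the complex of the two partners, with C1-C4 at 2.55 Å (bond order 0.06), C11-C6 at 2.71 Å (0.04).

Where does the transition state lie? The transition state lies at 52% of the stretch of the path in which the bonds change. The blind forecast that the transition state would be central holds: early or late is judged here by the bond orders: on average the two forming bonds have come 44% of their way at the transition state (early under 40%, late over 60%), which makes it central; the place on the way, in per cent of the stretch, is a second measure.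

How high is the barrier at C1-C4 and C11-C6? The calculation finds a barrier of 30.6 kcal/mol above the complex of the two partners, in electronic energy at ωB97M-V/def2-TZVP//B3LYP-D3(BJ)/def2-SVP in the gas phase. Beside it stands a barrier of 29.9 kcal/mol above the complex of the two partners, in electronic energy at B3LYP-D3(BJ)/def2-SVP in the gas phase. The blind forecast of 29.0 kcal/mol for the barrier in electronic energy above the complex of the two partners at B3LYP-D3(BJ)/def2-SVP in the gas phase came out 0.9 kcal/mol too low, which counts as a hit.

Do C1-C4 and C11-C6 change one after the other? The blind forecast that C1-C4 would change before C11-C6 along the path has the numbers leaning its way: they put C1-C4 ahead, though not by enough on every measure for a firm call.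

And the shape of the path? The forecast that the path would run in one stage holds: along the path the bonds change in one stage.

Beyond the barrier, what has become of C1-C4 and C11-C6? At 73% of the stretch of the path in which the bonds change, the electronic energy at B3LYP-D3(BJ)/def2-SVP in the gas phase is 22.8 kcal/mol above the complex of the two partners, with C1-C4 at 1.77 Å (bond order 0.77), C11-C6 at 2.05 Å (0.62). The point at 73% of that stretch is not the path's end: its energy stands 23.9 kcal/mol above the minimum at the product end of the path. The calculation gives a reaction energy that comes to -1.1 kcal/mol between the minima at the two ends of the path, in electronic energy at B3LYP-D3(BJ)/def2-SVP in the gas phase. On the same geometries the more reliable ωB97M-V/def2-TZVP gives this step a reaction energy of -7.8 kcal/mol.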